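`CO[c:8]1[cH:6][cH:1]o[cH:3]1.NC(=O)[CH:7]=[CH2:2]`

Six atoms carry the whole change: C1, C6, C8 and C3 of the furan ring, and C2 and C7 of the alkene. At the saddle point these reacting atoms form a ring of six, in the exo arrangement, with the acrylamide s-cis. The partners are the methoxy-substituted furan `CO[c:8]1[cH:6][cH:1]o[cH:3]1` and acrylamide `NC(=O)[CH:7]=[CH2:2]`. C8 bears the methoxy group and C7 bears the amide group. C1 and C3 are the two ring carbons next to the furan oxygen. In the drawn structures C1-C7 forms and C3-C2 forms. C6-C8 rises to a double bond. C1-C6 drops to a single bond, and likewise C8-C3 drops to a single bond and C7-C2 drops to a single bond. The product is the oxygen-bridged bicycle `CO[C:8]1=[CH:6][C@H:1]2O[C@@H:3]1[CH2:2][C@@H:7]2C(N)=O`, in which the methylene C2 is attached to C3, the neighbour of the methoxy-bearing carbon.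

How high does the saddle point of this step lie, and how does that number depend on the level chosen to evaluate it? A convention comes before any energy: unless something else is named, an energy here is an electronic energy at B3LYP-D3(BJ)/def2-SVP in the gas phase, and a barrier is counted from the separated molecules. The saddle point and the minima on both sides were optimised at that level, and every other level discussed below is a single point on those structures. At the geometry's own level the calculation finds a barrier in electronic energy above the separated molecules at B3LYP-D3(BJ)/def2-SVP in the gas phase that comes to 13.2 kcal/mol. The accompanying thermochemistry is a -19.0 kcal/mol reaction energy in electronic energy between the separate, relaxed molecules of the two sides at B3LYP-D3(BJ)/def2-SVP in the gas phase.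

What do the remaining levels make of the same structures? Taking the other hybrid with the same basis set, in electronic energy in the gas phase, the change from B3LYP-D3(BJ)/def2-SVP to PBE0-D3(BJ)/def2-SVP//B3LYP-D3(BJ)/def2-SVP lowers the barrier, counted from the separated molecules, by 3.7 kcal/mol. Its value for the product side is a -28.4 kcal/mol reaction energy in electronic energy between the separate, relaxed molecules of the two sides at PBE0-D3(BJ)/def2-SVP//B3LYP-D3(BJ)/def2-SVP in the gas phase. Next come the two levels built on one Minnesota functional. For the first of them, in electronic energy in the gas phase, the change from B3LYP-D3(BJ)/def2-SVP to M06-2X/6-31G(d)//B3LYP-D3(BJ)/def2-SVP moves the barrier, counted from the separated molecules, by 0.0 kcal/mol, which counts as about the same, and beside it stands a -25.4 kcal/mol reaction energy in electronic energy between the separate, relaxed molecules of the two sides at M06-2X/6-31G(d)//B3LYP-D3(BJ)/def2-SVP in the gas phase. For the second, in electronic energy in the gas phase, the change from B3LYP-D3(BJ)/def2-SVP to M06-2X/def2-TZVP//B3LYP-D3(BJ)/def2-SVP raises the barrier, counted from the separated molecules, by 3.2 kcal/mol, with a -19.3 kcal/mol reaction energy in electronic energy between the separate, relaxed molecules of the two sides at M06-2X/def2-TZVP//B3LYP-D3(BJ)/def2-SVP in the gas phase. The range-separated pair remains. In the first case, in electronic energy in the gas phase, the change from B3LYP-D3(BJ)/def2-SVP to ωB97X-D/def2-SVP//B3LYP-D3(BJ)/def2-SVP raises the barrier, counted from the separated molecules, by 2.2 kcal/mol; in the second, in electronic energy in the gas phase, the change from B3LYP-D3(BJ)/def2-SVP to ωB97X-D/def2-TZVP//B3LYP-D3(BJ)/def2-SVP raises the barrier, counted from the separated molecules, by 5.2 kcal/mol. The corresponding reaction energies are a -25.0 kcal/mol reaction energy in electronic energy between the separate, relaxed molecules of the two sides at ωB97X-D/def2-SVP//B3LYP-D3(BJ)/def2-SVP in the gas phase and a -20.2 kcal/mol reaction energy in electronic energy between the separate, relaxed molecules of the two sides at ωB97X-D/def2-TZVP//B3LYP-D3(BJ)/def2-SVP in the gas phase. What is shown concerns these six levels and this one saddle point only. Set side by side, the barrier in electronic energy above the separated molecules in the gas phase, always with the saddle point and the minima on both sides as optimised at B3LYP-D3(BJ)/def2-SVP, comes to 13.2 kcal/mol at B3LYP-D3(BJ)/def2-SVP, 13.2 kcal/mol at M06-2X/6-31G(d), 16.4 kcal/mol at M06-2X/def2-TZVP, 9.5 kcal/mol at PBE0-D3(BJ)/def2-SVP, 15.4 kcal/mol at ωB97X-D/def2-SVP and 18.3 kcal/mol at ωB97X-D/def2-TZVP.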